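`C[n:5]1[n:3][n:2][c:9](-c2ccc(C3OCCO3)cc2)[n:7]1`

What has to be made and broken here? Start with C9-N2 and N5-N3, the two bonds that have to break, and find them in the reaction: `C[n:5]1[n:3][n:2][c:9](-c2ccc(C3OCCO3)cc2)[n:7]1>>C[N-:5][N+:7]#[C:9]c1ccc(C2OCCO2)cc1.[N:3]#[N:2]`. The step drawn here, read from left to right, is a loss of dinitrogen from a 2-substituted tetrazole to a nitrile imine.

What is the reactant? It is a five-membered ring of four nitrogens and one carbon, with the atoms in the order N5, N3, N2, C9, N7. N5 carries a methyl group. C9 carries a benzene ring, and the position opposite on that benzene ring holds a cyclic acetal: a carbon bearing two oxygens, which a two-carbon bridge links in a second five-membered ring.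

Now cut C9-N2 and N5-N3. What do you have? Two fragments. One is N3 and N2, joined to each other and to nothing else: that is dinitrogen, and N3-N2 is drawn there as a triple bond. Is a bond made between atoms that were apart? No: each bond drawn in the products joins atoms that were already neighbours in the reactant. And the second fragment? It is an open chain, with the methyl group on N5, N5 on N7, N7 on C9, and C9 on the benzene ring. C9-N7 is drawn in it as a triple bond. N7 bears a formal positive charge and N5 a formal negative charge.

Every barrier is taken from the reactant at its lowest located minimum; nothing was optimised in a solvent model: the gas-phase geometries are kept, and the energy in such a model is computed on them as they are; all barriers rest on electronic energies from B3LYP-D3(BJ)/def2-SVP. This step's barrier is 47.3 kcal/mol in a conductor-like polarizable continuum model of acetonitrile and 48.5 kcal/mol in the SMD (solvation model based on density) continuum model of acetonitrile, and the shift is +1.2 kcal/mol. Among the steps counted for the class, 274 in all, the median shift of the barrier is +1.1 kcal/mol; eight of ten lie between +0.7 kcal/mol and +1.3 kcal/mol; this step belongs to those counted and lies within that span. Turning to a further step of this class, the barrier in the SMD model of acetonitrile is estimated as the one in the conductor-like model of acetonitrile plus 1.1 kcal/mol; the margin that goes with the estimate is 0.4 kcal/mol, the farthest that the span runs from its median; the margin speaks of the shift alone and leaves open whether either model is right. On the present step 47.3 kcal/mol plus 1.1 kcal/mol comes out at 48.4 kcal/mol, beside 48.5 kcal/mol computed in the SMD model of acetonitrile, so that 0.1 kcal/mol lies between the two, inside the margin; with nothing added the gap would be 1.2 kcal/mol.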